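`Cl[B:7](Cl)[CH2:2]/[CH:5]=[CH:3]/c1ccoc1>>Cl[B:7](Cl)[C@H:3](c1ccoc1)[CH:5]=[CH2:2]`

`C[Si](C)(C)/[CH:3]=[CH:5]/[CH2:2][B:7](Cl)Cl>>C[Si](C)(C)[C@H:3]([CH:5]=[CH2:2])[B:7](Cl)Cl`

As drawn, from left to right, either reaction is a 1,3-borotropic shift of an allylboron compound.

The single change between the two structures is the group on C3. The 3-furyl member carries a five-membered ring of four carbons and one oxygen there, bonded to C3 through a ring carbon; the trimethylsilyl member carries a silicon atom with three methyl groups. The rest of the two reactants is identical. A chain of three carbons runs C2, C5, C3. C2 is a methylene carbon bonded to the boron atom B7, which bears two chlorine atoms. C5 and C3 share a double bond, and each carries one hydrogen. In both reactions the B7-C3 bond forms and the B7-C2 bond breaks, which takes the boron from one end of the chain to the other. C2-C5 rises to a double bond and C5-C3 drops to a single bond. The changed group thus sits directly on a reacting atom, the carbon that receives the boron, and its own bond to C3 stays intact. In each product, C3 holds boron, the changed group, one hydrogen and C5, and is drawn as a stereocentre. C5 and C2 make up a terminal vinyl group.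

The two barriers have one kind of zero: the reactant at its lowest located minimum; both kinds of energy are asked on one set of geometries, optimised at B3LYP-D3(BJ)/def2-SVP, with the harmonic frequencies from there; a gap is called only where it is larger than 1.0 kcal/mol; the level B3LYP-D3(BJ)/def2-SVP and the gas phase hold for every barrier here; zero-point-corrected means that the zero-point energy of the harmonic vibrations is added to the electronic energy.

For the 3-furyl member the barrier in electronic energy is 26.7 kcal/mol, for the trimethylsilyl member it is 21.2 kcal/mol; the trimethylsilyl member's is the lower by 5.5 kcal/mol.

In the zero-point-corrected energy one finds a barrier of 26.2 kcal/mol for the 3-furyl member and of 21.0 kcal/mol for the trimethylsilyl member; between the two lies a gap of 5.2 kcal/mol, the trimethylsilyl member being the lower.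

The change from electronic energy to the zero-point-corrected energy moves the 3-furyl member's barrier by -0.5 kcal/mol and the trimethylsilyl member's by -0.2 kcal/mol: the gap (the trimethylsilyl member's barrier less the 3-furyl member's) goes from -5.5 kcal/mol to -5.2 kcal/mol and so moves by 0.3 kcal/mol.

For the 90 pairs counted in this class, which 91 reactions make up, 0.7 kcal/mol is the median size of a barrier's move and 0.2 kcal/mol that of a gap's; eight of ten gaps move by 0.4 kcal/mol or less; counted over the 56 pairs whose gap is called in electronic energy: the same order in the zero-point-corrected energy in 54, the other order in none, too close to call in 2; this pair is one of those counted.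

Where a further pair of the class comes in, the estimate of the gap in the zero-point-corrected energy is the gap in electronic energy, to within 0.4 kcal/mol in eight cases of ten; against a gap's 0.2 kcal/mol, a barrier's own median move is 0.7 kcal/mol: twice as much or more; what is counted is how the change of the kind of energy carries through a pair, not the error of the harmonic treatment.

Here the gap moves by 0.3 kcal/mol and so lies within the 0.4 kcal/mol that eight of ten keep; the trimethylsilyl member has the lower barrier in electronic energy and in the zero-point-corrected energy alike: the order holds.

How often such an estimate holds was counted on some computed cases of the class; for further cases it may hold less often.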